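Question: trace the reaction of these two molecules along its path, from the structures to the barrier.

Answer: the reaction as drawn is `FC(F)(F)[C:1]#[N+:3][O-:4].C[C:2](C)=[CH:7]c1ccoc1>>C[C:2]1(C)[O:4][N:3]=[C:1](C(F)(F)F)[C@@H:7]1c1ccoc1`. In the left-hand molecule C1 carries the trifluoromethyl group and is joined by a triple bond to N3; N3 bears a formal positive charge and is bonded to O4, which bears a formal negative charge. In the alkene, C2 carries two methyl groups, and C7 carries one hydrogen and the furan ring. C2 and C7 are the two ends of the double bond.

As drawn, from left to right, this step is a 1,3-dipolar cycloaddition of a nitrile oxide to an alkene.

On the right-hand side C1 is bonded to C7 and O4 is bonded to C2, so C1-C7 and O4-C2 are the two new bonds. C7-C2 drops to a single bond. C1-N3 is drawn triple on the left and double on the right. N3 and O4 stay bonded to each other. The drawn product holds a five-membered ring with one oxygen and one nitrogen in it. The trifluoromethyl group and the furan ring end up on neighbouring ring carbons, and the two methyl groups share the ring carbon that is bonded to oxygen. The furan ring and the trifluoromethyl group are drawn unchanged on both sides.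

In what comes, unless something else is named, barriers are counted from the complex of the two partners and given in electronic energy, in the gas phase, at B3LYP-D3(BJ)/def2-SVP. Throughout, the charges are IAO charges and the bond orders are of Wiberg's kind, in the IAO basis.

Where does the transition state lie? The transition state lies at 27% of the stretch of the path in which the bonds change. How far have the bond changes come there? Judged by how far the bond changes have come at the transition state, 25% on average (under 40% early, over 60% late), the transition state is early; the per cent of the stretch says where it lies on the way, which is another measure. How high is the barrier at that saddle point? The calculation gives a 14.9 kcal/mol barrier at B3LYP-D3(BJ)/def2-SVP in the gas phase, in electronic energy, above the complex of the two partners. Beside it stands an 18.1 kcal/mol barrier at ωB97M-V/def2-TZVP//B3LYP-D3(BJ)/def2-SVP in the gas phase, in electronic energy, above the complex of the two partners.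

The path runs in one stage. The bonds to read along that path are C1-C7 and O4-C2, the two that the drawing marks as new. 26% into the stretch of the path in which the bonds change, the electronic energy at B3LYP-D3(BJ)/def2-SVP in the gas phase stands at 15.0 kcal/mol above the complex of the two partners; C1-C7 is 2.22 Å long (bond order 0.27), O4-C2 is 2.47 Å long (0.17). The same labels, C1-C7 and O4-C2, are the ones to read once more. 49% into that stretch the energy stands at 8.4 kcal/mol; C1-C7 is 1.93 Å long (bond order 0.63), O4-C2 is 2.24 Å long (0.39). At 49% of that stretch the path is not yet at its end: the energy there lies 48.6 kcal/mol above the minimum at the product end of the path. The step carries a reaction energy of -40.2 kcal/mol at B3LYP-D3(BJ)/def2-SVP in the gas phase, in electronic energy, between the minima at the two ends of the path. On the same geometries the more reliable ωB97M-V/def2-TZVP gives this step a reaction energy of -51.2 kcal/mol.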